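On seeing `FC(F)/[CH:7]=[CH:3]\[CH2:4][O:9][CH:2]=[CH2:6]` next to `FC(F)[C@H:7]([CH2:6][CH:2]=[O:9])[CH:3]=[CH2:4]`, the forecaster thought of a rearrangement in which everything would move in one pass around a ring. The drawn structures say which atoms are involved. C6 is the free end of the vinyl group on oxygen, and C7 is the alkene carbon that carries the difluoromethyl group. The C6-C7 bond forms. The O9-C4 bond breaks. In the drawings C2-O9 rises to a double bond and C6-C2 drops to a single bond. The alkene moves along the chain as well: C4-C3 rises to a double bond and C3-C7 drops to a single bond. The reacting atoms C6, C2, O9, C4, C3 and C7 form a ring of six atoms at the transition state, and the arrangement studied is the boat.

For the barrier, the forecaster reasoned that the boat would cost extra energy from eclipsing of the two halves of the ring and from poorer orbital alignment across the new bond. The forecaster argued that the difluoromethyl group on C7 would pull electrons and would do nothing to steady the partial charges that were expected to develop. It reasoned that this group should push the barrier up a little. The forecaster also thought that a cis substituent at this end of the allyl unit would be the case where the boat suffers least against the alternative ring shape. From these points it guessed its value for the climb.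

For the geometry, the forecaster pictured the carbon-oxygen bond as stretched past the length of a normal single bond. It expected the new carbon-carbon contact to be the longer of the two distances, because it thought that breaking would run slightly in front of making. The forecaster judged that the transition state would look neither like the starting ether nor like the aldehyde, so its guess for the position was central.

Now to the computed geometry, beginning with the new bond. The optimised saddle point has C6-C7 measuring 2.44 Å at the transition state, against C6-C7 measuring 1.53 Å at the product end of the path. On that distance, the blind forecast of 2.27 Å for C6-C7 at the transition state was 0.17 Å too short. The ether bond starts with O9-C4 measuring 1.42 Å at the reactant end of the path, and the stretched form shows O9-C4 measuring 1.94 Å at the transition state. The forecast of 1.96 Å for O9-C4 was 0.02 Å too long, which counts as a hit.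

How far has each bond come at that point? A word on definitions is needed here: by bond order is meant the Wiberg bond order in the IAO basis, by charge the IAO charge, at B3LYP-D3(BJ)/def2-SVP. In the calculation, C6-C7 has covered 28% of the way to its product bond order at the transition state, while O9-C4 has covered 57% of the way to its product bond order. The four bonds that only change their order can be read in the same way. On the oxygen side the structure carries a bond order of 1.41 for C2-O9 and a bond order of 1.52 for C6-C2. On the allyl side it carries a bond order of 1.40 for C4-C3 and a bond order of 1.51 for C3-C7. For the pair that forms and breaks, on average the two forming and breaking bonds stand at 43% of their change in bond order. As to where the saddle point lies along the way, the blind forecast that the transition state would be central holds: this is a central transition state.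

That leaves the energies, and their convention comes before them: the level is ωB97M-V/def2-TZVP//B3LYP-D3(BJ)/def2-SVP in the gas phase and the energies are given in electronic energy with zero-point energy, unless something else is named; a barrier is counted from the reactant at its lowest located minimum. The product side comes out with a reaction energy of -21.3 kcal/mol in electronic energy with zero-point energy between the separate, relaxed molecules of the two sides at ωB97M-V/def2-TZVP//B3LYP-D3(BJ)/def2-SVP in the gas phase. To get there through the boat, the molecule has to pass a 37.5 kcal/mol barrier in electronic energy with zero-point energy above the reactant at its lowest located minimum at ωB97M-V/def2-TZVP//B3LYP-D3(BJ)/def2-SVP in the gas phase. For this height, the blind forecast of 35.0 kcal/mol for the barrier in electronic energy with zero-point energy above the reactant at its lowest located minimum at ωB97M-V/def2-TZVP//B3LYP-D3(BJ)/def2-SVP in the gas phase was 2.5 kcal/mol too low.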